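`C[C@:3](c1cccc(C#N)c1)([CH2:8][CH:9]=[CH2:1])[CH:4]=[CH2:5]`

Look at C3 in the reactant, `C[C@:3](c1cccc(C#N)c1)([CH2:8][CH:9]=[CH2:1])[CH:4]=[CH2:5]`. It carries a methyl group, a phenyl ring with a cyano group on it, a vinyl arm made of C4 and C5, and an allyl arm running through C8 and C9 to C1. You can see two double bonds, C4-C5 and C1-C9, linked through C3 and C8.

What changes? Here is the step as drawn: `C[C@:3](c1cccc(C#N)c1)([CH2:8][CH:9]=[CH2:1])[CH:4]=[CH2:5]>>C/[C:3](c1cccc(C#N)c1)=[CH:4]/[CH2:5][CH2:1][CH:9]=[CH2:8]`. C1-C5 forms and C8-C3 breaks. C9-C8 rises to a double bond, and so does C3-C4; C1-C9 drops to a single bond, and so does C4-C5. C3 thus ends as an alkene carbon bearing the methyl group and the ring.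

The step drawn here, read from left to right, is a Cope rearrangement. At the saddle point the six reacting atoms form a ring in a boat shape.

What would you predict from the structures alone? The forecaster reasoned that a boat would cost more than a chair because of eclipsing along the forming and breaking bonds and repulsion between the central carbons. It reasoned that the methyl group and the ring on C3 would ease the bond breaking. The forecaster judged that the remote cyano group would offer only slight further help. For the overall energy, the forecaster expected a clear release. It argued that the new double bond at C3 would be trisubstituted and conjugated with the ring. Giving up the quaternary carbon should help as well.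

So how high is the climb?

Here the level is ωB97M-V/def2-TZVP//B3LYP-D3(BJ)/def2-SVP in the gas phase, energies are told in electronic energy and a barrier is measured from the reactant at its lowest located minimum, save where something else is named. The boat path carries a 47.1 kcal/mol barrier above the reactant at its lowest located minimum, in electronic energy at ωB97M-V/def2-TZVP//B3LYP-D3(BJ)/def2-SVP in the gas phase. The blind forecast of 38.0 kcal/mol for the barrier in electronic energy above the reactant at its lowest located minimum at ωB97M-V/def2-TZVP//B3LYP-D3(BJ)/def2-SVP in the gas phase turned out 9.1 kcal/mol too low.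

What happens on the same geometries at other levels? The barrier in electronic energy above the reactant at its lowest located minimum in the gas phase, always with the saddle point and the minima on both sides as optimised at B3LYP-D3(BJ)/def2-SVP, comes to 37.6 kcal/mol at B3LYP-D3(BJ)/def2-SVP, 41.3 kcal/mol at PBE0-D3(BJ)/def2-SVP, 40.3 kcal/mol at PBE0-D3(BJ)/def2-TZVP, 46.4 kcal/mol at ωB97X-D/def2-TZVP and 47.1 kcal/mol at ωB97M-V/def2-TZVP. Take the shifts in turn. From B3LYP-D3(BJ)/def2-SVP to PBE0-D3(BJ)/def2-SVP//B3LYP-D3(BJ)/def2-SVP the barrier, counted from the reactant at its lowest located minimum, rises by 3.7 kcal/mol; both barriers are in electronic energy in the gas phase. Next, from B3LYP-D3(BJ)/def2-SVP to PBE0-D3(BJ)/def2-TZVP//B3LYP-D3(BJ)/def2-SVP the barrier, counted from the reactant at its lowest located minimum, rises by 2.7 kcal/mol; both barriers are in electronic energy in the gas phase. Finally, from B3LYP-D3(BJ)/def2-SVP to ωB97X-D/def2-TZVP//B3LYP-D3(BJ)/def2-SVP the barrier, counted from the reactant at its lowest located minimum, rises by 8.8 kcal/mol; both barriers are in electronic energy in the gas phase.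

Where does the step lead?

The path ends with a -8.2 kcal/mol reaction energy between the minima at the two ends of the path, in electronic energy at B3LYP-D3(BJ)/def2-SVP in the gas phase. The same path shows a -6.0 kcal/mol reaction energy between the minima at the two ends of the path, in electronic energy at ωB97M-V/def2-TZVP//B3LYP-D3(BJ)/def2-SVP in the gas phase. The step has a -3.8 kcal/mol reaction energy between the reactant and the product, each at its lowest located minimum, in electronic energy at ωB97M-V/def2-TZVP//B3LYP-D3(BJ)/def2-SVP in the gas phase. The blind forecast of -12.0 kcal/mol for the reaction energy in electronic energy between the reactant and the product, each at its lowest located minimum at ωB97M-V/def2-TZVP//B3LYP-D3(BJ)/def2-SVP in the gas phase turned out 8.2 kcal/mol too low.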